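The bonds to be made and broken can be read from `C[C:9](C)=[O+:8][O-:6].Clc1cccc(CC[SH:4])c1>>C[C:9](C)([O:8][OH:6])[S:4]CCc1cccc(Cl)c1`: C9-S4 and O6-H4 form, and S4-H4 breaks. As drawn, from left to right, this step is an addition of the S-H bond of a single thiol molecule across a carbonyl oxide, computed in the gas phase.

One reactant, `C[C:9](C)=[O+:8][O-:6]`, is a chain of three heavy atoms, C9, O8 and O6. C9 carries two methyl groups and a double bond to O8. O8 bears a formal positive charge, and O6, the end of the chain, bears a formal negative charge. The other reactant, `[SH:4]CCc1cccc(Cl)c1`, is the thiol. Its S4 carries H4 on one side and a chain of two methylene groups on the other, and that chain ends at a benzene ring with a chlorine atom meta to it.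

The product, `C[C:9](C)([O:8][OH:6])[S:4]CCc1cccc(Cl)c1`, is a single molecule made from these two. In it, C9 has four single bonds: two to the methyl groups, one to O8, and the new C9-S4 bond. C9-O8 drops to a single bond. H4 passes from S4 to O6, and the new O6-H4 bond completes a hydroperoxy group, which is joined to C9 through O8. O6 now has two neighbours, O8 and the former H4. S4 also has two neighbours, C9 and a methylene carbon. The formal charges of the reactant are gone on the product side, where O8 and O6 are both neutral. C9 now bears both the sulfur atom and the oxygen chain.

Electronic energies in the gas phase are used throughout; one set of geometries, optimised at B3LYP-D3(BJ)/def2-SVP, serves both levels; by reaction energy is meant the difference between the separate, relaxed molecules of the two sides. This step's reaction energy is -42.9 kcal/mol at B3LYP-D3(BJ)/def2-SVP and -37.0 kcal/mol at B3LYP-D3(BJ)/def2-TZVP: a shift of +5.9 kcal/mol. Among the 92 steps counted for this class, the median shift is +6.0 kcal/mol and eight of ten fall between +5.2 kcal/mol and +7.4 kcal/mol; among those counted, this step lies inside that span. On a further step of the class, the estimate of the reaction energy at B3LYP-D3(BJ)/def2-TZVP is the value at B3LYP-D3(BJ)/def2-SVP plus 6.0 kcal/mol, give or take 1.4 kcal/mol, as far as that span reaches from the median; it is the shift's spread that the margin measures: how near either level comes to the true value is another matter. Applied to this step, the rule turns -42.9 kcal/mol into -36.9 kcal/mol (plus 6.0 kcal/mol); the calculation at B3LYP-D3(BJ)/def2-TZVP has -37.0 kcal/mol; the difference, 0.1 kcal/mol, is inside the margin; taken over unchanged, the value at B3LYP-D3(BJ)/def2-SVP would lie 5.9 kcal/mol from the one at B3LYP-D3(BJ)/def2-TZVP.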